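In `Brc1ccc([C:8](=[CH2:7])/[CH:2]=[CH:3]\[CH3:4])cc1>>Brc1ccc(/[C:8]([CH3:7])=[CH:2]/[CH:3]=[CH2:4])cc1` one bond has to be made, H4-C7, and one has to be broken, H4-C4. Both bonds belong to the same hydrogen, H4, which starts on the methyl carbon C4 and ends on the methylene end C7.

What lies between these two carbons? The chain runs C4, C3, C2, C8, C7, so H4 passes from one end of a five-carbon chain to the other. The reactant has its two double bonds at C3-C2 and C8-C7, with the single bond C2-C8 between them. C4-C3 is the single bond to the methyl group.

What must the rest of the chain do? At the end that gives up H4, C4-C3 rises to a double bond. At the end that takes up H4, C8-C7 drops to a single bond. In the middle, C3-C2 drops to a single bond and C2-C8 rises to a double bond. The product is again a diene, with both of its double bonds moved one position along the chain. C4 goes from three hydrogens to two and C7 from two to three, while C2 and C3 carry one hydrogen each on both sides of the arrow.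

How are the ends arranged as drawn? In the reactant, C8 and C4 stand cis across the C3-C2 double bond. In the product, the aryl ring and C3 stand trans across the C2-C8 double bond, which puts the new methyl group C7 cis to C3.

What becomes of the ring? The para-bromophenyl ring stays on C8 on both sides of the arrow, and none of its bonds changes as drawn.

What does the passage of H4 cost?

Energies are electronic, at B3LYP-D3(BJ)/def2-SVP; the barrier is counted from the minimum at the reactant end of the path; each number in a solvent rests on single points at the gas-phase geometries and is set against the gas phase; 0.5 kcal/mol or less counts as about the same.

The calculation assigns the transfer of H4 from C4 to C7 a barrier of 32.2 kcal/mol in the gas phase.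

The conductor-like model lowers the barrier by 0.2 kcal/mol in acetonitrile and lowers it by 0.1 kcal/mol in toluene: both count as about the same as in the gas phase.

SMD lowers the barrier by 0.4 kcal/mol in acetonitrile and lowers it by 0.2 kcal/mol in toluene: both count as about the same as in the gas phase.

Which of the two continuum models is used, the conductor-like one or SMD, moves the barrier by no more than 0.5 kcal/mol for either solvent.

By charge is meant the IAO charge.

The named atoms are, as drawn, the five chain carbons C2, C3, C4, C7 and C8 and the hydrogen H4; at them H4-C7 forms, H4-C4 breaks, C4-C3 and C2-C8 rise to a double bond, and C3-C2 and C8-C7 drop to a single bond.

Signs aside, the named atoms bear about as much charge at the transition state as at the reactant end of the path.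

Of every 100 steps computed alike whose named atoms bear about as much charge, signs aside, at the transition state, acetonitrile in the conductor-like model lowers the barrier in 51, leaves it about the same in 33 and raises it in 16: this step is one of the 33 with about the same barrier; in SMD acetonitrile leaves this step's barrier about the same.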